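Two bonds are in play in `CC(C)C/[CH:5]=[CH:9]\[CH2:6][SiH3:2]>>CC(C)C[C@H:5]([CH:9]=[CH2:6])[SiH3:2]`: Si2-C6 and Si2-C5. Si2-C6 breaks and Si2-C5 forms, in the same step. As drawn, from left to right, this step is a 1,3-silyl shift of an allylsilane. The silicon carries three hydrogens and starts on C6, a methylene end. C5 carries a hydrogen and the isobutyl group, and C9 stands between the two. The drawing also asks for a change in the carbon chain: C9-C5 drops to a single bond and C6-C9 rises to a double bond.

That leaves practical questions. When the silicon is on its way across, does it sit nearer one carbon than the other? How far has each bond changed at that point? Does the silicon carry the same charge there as in the starting material? And what does the move cost?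

Start with distances. The two end structures have Si2-C6 at 1.90 Å at the reactant end of the path and Si2-C5 at 1.91 Å at the product end of the path. In the optimised saddle structure, Si2-C5 at the transition state, 2.35 Å, and Si2-C6, 2.35 Å, are about the same.

Distances tell only part of the story, and bond orders come next: the bond orders are of Wiberg's kind, in the IAO basis and the charges are IAO charges, at B3LYP-D3(BJ)/def2-SVP. The saddle point has Si2-C6 with a bond order of 0.26 at the transition state and Si2-C5 with a bond order of 0.25. At the transition state, Si2-C6 is further along than Si2-C5. Si2-C6 has covered 74% of the way to its product bond order at the transition state, and Si2-C5 has covered 26% of the way to its product bond order. The carbon chain at the same point has C6-C9 with a bond order of 1.28 and C9-C5 with a bond order of 1.27. On average the two forming and breaking bonds stand at 50% of their change in bond order, and the saddle point is central. In the calculation, the path runs in one stage.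

Now the silicon itself. The starting material has Si2 with a charge of 0.63 e at the reactant end of the path, and the saddle point has Si2 with a charge of 0.74 e at the transition state.

Next comes the cost. Here barriers are counted from the minimum at the reactant end of the path; unless something else is named they are given in electronic energy, in the gas phase, at ωB97M-V/def2-TZVP//B3LYP-D3(BJ)/def2-SVP. The climb from `CC(C)C/C=C\C[SiH3]` comes out as a 49.8 kcal/mol barrier in electronic energy above the minimum at the reactant end of the path at ωB97M-V/def2-TZVP//B3LYP-D3(BJ)/def2-SVP in the gas phase. The step ends in `C=C[C@H]([SiH3])CC(C)C`, with a 4.8 kcal/mol reaction energy in electronic energy between the minima at the two ends of the path at ωB97M-V/def2-TZVP//B3LYP-D3(BJ)/def2-SVP in the gas phase.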